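`COC[N+:8]([B-:6](C)(C)[CH2:5][CH:1]=[CH2:3])=[CH2:4]`

C3-C4 forms and C5-B6 breaks in this reaction as drawn: `COC[N+:8]([B-:6](C)(C)[CH2:5][CH:1]=[CH2:3])=[CH2:4]>>COC[N:8]([B:6](C)C)[CH2:4][CH2:3][CH:1]=[CH2:5]`. As drawn, from left to right, this step is a transfer of the allyl group from boron to the imine carbon within the adduct of an allylborane with an imine, over a ring of six, giving an aminoborane. The reactant is a single molecule with a formal positive charge on N8 and a formal negative charge on B6, and these two atoms are bonded to each other. B6 carries two methyl groups and C5, the methylene end of the allyl group. C5 is joined to C1, a carbon with one hydrogen, and C1 is double-bonded to C3, a terminal methylene. N8 carries a methoxymethyl group and is double-bonded to C4, another terminal methylene. The new bond C3-C4 joins the imine carbon C4 to the allyl end that holds no boron. C3-C1 drops to a single bond, and C1-C5 rises to a double bond, with C5 a terminal methylene in the product. N8-C4 drops to a single bond, and the chain on N8 in the product runs C4, C3, C1, C5. In the product B6 has three partners, N8 and two methyl carbons, and neither N8 nor B6 has a formal charge. All barriers rest on electronic energies from B3LYP-D3(BJ)/def2-SVP; every barrier is taken from the reactant at its lowest located minimum; the geometries are those optimised in the gas phase, and a solvent model enters by single-point energies on them. From the gas phase to a conductor-like polarizable continuum model of acetonitrile this step's barrier goes from 3.0 kcal/mol to 4.3 kcal/mol: the change of medium shifts the barrier by +1.3 kcal/mol. With 81 steps of this class counted, this change of medium moves the barrier by +2.1 kcal/mol in the median; +0.9 kcal/mol to +3.2 kcal/mol covers eight of ten steps; this step is one of the counted; it lies within that span. As for a further step of this class, its barrier in the gas phase plus 2.1 kcal/mol stands for the one in the conductor-like model of acetonitrile, in most cases within 1.2 kcal/mol, the farthest that the span runs from its median; the margin tells how well the one medium's barrier can stand in for the other's, nothing on the continuum model's accuracy; the margin of this class is larger than half of its median shift (1.2 kcal/mol against 2.1 kcal/mol): in eight of ten counted steps the barrier shifts the same way, by +0.9 kcal/mol at one end and +3.2 kcal/mol at the other. Worked through for this step, 3.0 kcal/mol plus 2.1 kcal/mol equals 5.1 kcal/mol, and the calculation in the conductor-like model of acetonitrile has 4.3 kcal/mol; the two lie 0.8 kcal/mol apart, inside the margin; without the 2.1 kcal/mol of the rule the gap is 1.3 kcal/mol.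

How often such an estimate holds was counted on some computed cases of the class; for further cases it may hold less often.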